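Student: Can you take me through this step, bond by bond: `C[C:3](=O)[O:5][N-:7][C:6](=[O:1])[C:2](C)(C)c1ccccc1Cl>>C[C:3](=O)[O-:5].C[C:2](C)(c1ccccc1Cl)[N:7]=[C:6]=[O:1]`?

Tutor: Gladly. Look first at what surrounds the reacting atoms on the left. N7 carries the formal negative charge and has two neighbours: O5, which belongs to the acetyl group through C3, and the carbonyl carbon C6, which bears O1. C6 is joined to C2, and C2 holds two methyl groups and a phenyl ring with a chlorine on it. Now compare the two sides. C2-N7 forms, while C2-C6 and N7-O5 break, so one bond forms and two break. C6-N7 rises to a double bond, as the drawn product shows, and O5 leaves with the acetyl group as a separate ion.

The step drawn here, read from left to right, is a Lossen rearrangement of an O-acyl hydroxamate anion to an isocyanate and a carboxylate ion.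

That leaves several open questions. Does the change pass through an intermediate? How long are the three bonds at the saddle point, and which has come furthest? Where does the negative charge go?

Take the path first: the path runs in one stage. The optimised saddle point has C2-N7 at 2.21 Å and C2-C6 at 1.90 Å and N7-O5 at 2.09 Å at the transition state. For comparison, the two bonds that break have a C2-C6 distance of 1.56 Å at the reactant end of the path and an N7-O5 distance of 1.45 Å. The bond that forms has a C2-N7 distance of 1.46 Å at the product end of the path.

To judge the progress of each bond, note that charges are IAO charges and bond orders are Wiberg bond orders in the IAO basis, at B3LYP-D3(BJ)/ma-def2-SVP (with p functions on hydrogen). In the calculation, N7-O5 has covered 68% of the way to its product bond order at the transition state, C2-C6 has covered 50% of the way to its product bond order, and C2-N7 has covered 23% of the way to its product bond order. On average the three forming and breaking bonds stand at 47% of their change in bond order, and the saddle point is central. As for the sequence, along the path N7-O5 changes before C2-N7, and along the path C2-N7 lags behind C2-C6.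

Now the charge, atom by atom. On the departing oxygen, compare a charge of -0.27 e on O5 at the reactant end of the path with a charge of -0.56 e on O5 at the transition state. The nitrogen sets a charge of -0.41 e on N7 at the reactant end of the path beside a charge of -0.31 e on N7 at the transition state.

How high is the saddle point, then? Unless the sentence names something else, read every energy as electronic energy at ωB97M-V/def2-TZVP on geometries from B3LYP-D3(BJ)/ma-def2-SVP (with p functions on hydrogen) in a conductor-like polarizable continuum model of water and every barrier as measured from the minimum at the reactant end of the path; the geometries were optimised in that medium too. The climb comes out as a barrier of 31.7 kcal/mol in electronic energy above the minimum at the reactant end of the path at ωB97M-V/def2-TZVP//B3LYP-D3(BJ)/ma-def2-SVP (with p functions on hydrogen) in a conductor-like polarizable continuum model of water.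

And where does the step end? The calculation arrives at a reaction energy of -31.7 kcal/mol in electronic energy between the minima at the two ends of the path at ωB97M-V/def2-TZVP//B3LYP-D3(BJ)/ma-def2-SVP (with p functions on hydrogen) in a conductor-like polarizable continuum model of water.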